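In the reactant `N[C:7](C(=O)O)([C-:2]=[NH2+:4])[CH3:1]`, C7 is a carbon with four substituents: an amino group, a carboxylic acid group, the methyl carbon C1, and C2. C2 carries a formal negative charge and is drawn with a double bond to N4, whose two hydrogens and formal positive charge complete the unit. The methyl group thus sits one atom away from the carbon that bears the formal negative charge.

The product `N/[C:7](C(=O)O)=[C:2](\[NH2:4])[CH3:1]` shows where the methyl group ends up. C1-C7 breaks and C1-C2 forms, which makes the step a shift of the methyl group between neighbouring carbons. In the drawn structures C2-C7 rises to a double bond and C2-N4 drops to a single bond, and the formal charges are gone. At the saddle point the reacting atoms C1, C2 and C7 form a ring of three atoms. The saddle point and the minima on both sides were optimised at B3LYP-D3(BJ)/def2-SVP in the gas phase; each of the other levels enters as a single point on those geometries.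

Two questions are open. How high is the barrier for this methyl shift, and how much does the number move when the level is changed? On conventions, energies are given in electronic energy at B3LYP-D3(BJ)/def2-SVP in the gas phase, unless something else is named, and a barrier is counted from the minimum at the reactant end of the path.

The shifts come before the barriers, beginning with the change that keeps the basis set. The calculation gives that in electronic energy in the gas phase, the change from B3LYP-D3(BJ)/def2-SVP to B3LYP/def2-SVP//B3LYP-D3(BJ)/def2-SVP moves the barrier, counted from the minimum at the reactant end of the path, by 0.3 kcal/mol, which counts as about the same. For the next level, the calculation gives that in electronic energy in the gas phase, the change from B3LYP-D3(BJ)/def2-SVP to M06-2X/def2-TZVP//B3LYP-D3(BJ)/def2-SVP moves the barrier, counted from the minimum at the reactant end of the path, by 0.8 kcal/mol, which counts as about the same. For the last of the three, the calculation gives that in electronic energy in the gas phase, the change from B3LYP-D3(BJ)/def2-SVP to ωB97M-V/def2-TZVP//B3LYP-D3(BJ)/def2-SVP raises the barrier, counted from the minimum at the reactant end of the path, by 2.6 kcal/mol.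

What do these shifts leave as barriers? According to the calculations, the barrier in electronic energy above the minimum at the reactant end of the path in the gas phase, always with the saddle point and the minima on both sides as optimised at B3LYP-D3(BJ)/def2-SVP, comes to 36.8 kcal/mol at B3LYP-D3(BJ)/def2-SVP, 36.5 kcal/mol at B3LYP/def2-SVP, 37.5 kcal/mol at M06-2X/def2-TZVP and 39.4 kcal/mol at ωB97M-V/def2-TZVP.

The reaction energies are taken in the same order of levels. For the geometry's own level the calculation gives a reaction energy of -42.8 kcal/mol in electronic energy between the minima at the two ends of the path at B3LYP-D3(BJ)/def2-SVP in the gas phase. Next comes a reaction energy of -43.4 kcal/mol in electronic energy between the minima at the two ends of the path at B3LYP/def2-SVP//B3LYP-D3(BJ)/def2-SVP in the gas phase. The calculation then gives a reaction energy of -39.8 kcal/mol in electronic energy between the minima at the two ends of the path at M06-2X/def2-TZVP//B3LYP-D3(BJ)/def2-SVP in the gas phase. The series closes with a reaction energy of -37.3 kcal/mol in electronic energy between the minima at the two ends of the path at ωB97M-V/def2-TZVP//B3LYP-D3(BJ)/def2-SVP in the gas phase.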